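`CC(C)/[CH:3]=[S+:4]/[O-:5].CC(=O)OCC[C:8]#[CH:2]`

An isopropyl group sits on C3, the carbon of the sulfine, and S4 joins C3 to O5. In the alkyne, C2 is the terminal carbon and bears a hydrogen, while C8 carries a two-carbon chain that ends in an acetate ester. The whole change, drawn with these labels, is `CC(C)/[CH:3]=[S+:4]/[O-:5].CC(=O)OCC[C:8]#[CH:2]>>CC(=O)OCC[C:8]1=[CH:2][C@H:3](C(C)C)[S:4][O:5]1`.

The step drawn here, read from left to right, is a 1,3-dipolar cycloaddition of a sulfine (a thiocarbonyl oxide) to an alkyne.

Which bonds must change? Two bonds form, C3-C2 and O5-C8, and C3-S4 drops to a single bond while C2-C8 drops to a double bond. The product holds a ring of five atoms.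

What could be foreseen from these structures alone? The forecaster reasoned that the acetate end of the chain on C8 was remote from the new bonds and that the chain was electronically nearly neutral. It judged the alkyne to be essentially unactivated. A sulfine of modest dipolar character should then need a demanding transition state. On the energy of the whole step, the forecaster judged that the new bonds should outweigh the loss of the triple bond and of a weak carbon-sulfur double bond. It reasoned that the weak sulfur-oxygen single bond of the ring would give some of that back. It concluded that the step would be clearly exothermic but not extreme.

How high is the barrier? Barriers are counted from the separated molecules; unless something else is named they are given in electronic energy, in the gas phase, at ωB97M-V/def2-TZVP//B3LYP-D3(BJ)/def2-SVP. On that footing the calculation arrives at a 19.9 kcal/mol barrier in electronic energy above the separated molecules at ωB97M-V/def2-TZVP//B3LYP-D3(BJ)/def2-SVP in the gas phase. The blind forecast of 22.0 kcal/mol for the barrier in electronic energy above the separated molecules at ωB97M-V/def2-TZVP//B3LYP-D3(BJ)/def2-SVP in the gas phase lies 2.1 kcal/mol over the calculated value.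

What does the kind of energy do to that figure? The first refinement brings a 21.0 kcal/mol barrier in electronic energy with zero-point energy above the separated molecules at ωB97M-V/def2-TZVP//B3LYP-D3(BJ)/def2-SVP in the gas phase. The enthalpy of activation is the heat content of the saddle point minus that of the starting molecules, with zero-point and thermal energy included. For this step the climb appears as a 20.3 kcal/mol barrier in enthalpy above the separated molecules at ωB97M-V/def2-TZVP//B3LYP-D3(BJ)/def2-SVP in the gas phase. Free energy then brings a 34.9 kcal/mol barrier in free energy (harmonic, 1 atm) above the separated molecules at ωB97M-V/def2-TZVP//B3LYP-D3(BJ)/def2-SVP in the gas phase. A different treatment of the low modes yields a 35.5 kcal/mol barrier in free energy (low modes after Grimme, 1 atm) above the separated molecules at ωB97M-V/def2-TZVP//B3LYP-D3(BJ)/def2-SVP in the gas phase. The change of standard state gives a 33.0 kcal/mol barrier in free energy (harmonic, 1 M) above the separated molecules at ωB97M-V/def2-TZVP//B3LYP-D3(BJ)/def2-SVP in the gas phase. With both changes in place, the calculation has a 33.6 kcal/mol barrier in free energy (low modes after Grimme, 1 M) above the separated molecules at ωB97M-V/def2-TZVP//B3LYP-D3(BJ)/def2-SVP in the gas phase.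

Does the starting point of the count matter? The minimum at the reactant end of the path is a complex, and from it the calculation has a 26.5 kcal/mol barrier in electronic energy above the complex of the two partners at ωB97M-V/def2-TZVP//B3LYP-D3(BJ)/def2-SVP in the gas phase. Enthalpy from that same complex gives a 25.5 kcal/mol barrier in enthalpy above the complex of the two partners at ωB97M-V/def2-TZVP//B3LYP-D3(BJ)/def2-SVP in the gas phase. Free energy from that zero gives a 28.0 kcal/mol barrier in free energy (low modes after Grimme, 1 atm) above the complex of the two partners at ωB97M-V/def2-TZVP//B3LYP-D3(BJ)/def2-SVP in the gas phase.

Where does the step lead? The path ends with a reaction energy in electronic energy between the minima at the two ends of the path at B3LYP-D3(BJ)/def2-SVP in the gas phase that comes to -57.8 kcal/mol. The same two minima show a reaction energy in electronic energy between the minima at the two ends of the path at ωB97M-V/def2-TZVP//B3LYP-D3(BJ)/def2-SVP in the gas phase that comes to -48.6 kcal/mol. The two sides have a reaction energy in electronic energy between the separate, relaxed molecules of the two sides at ωB97M-V/def2-TZVP//B3LYP-D3(BJ)/def2-SVP in the gas phase that comes to -55.2 kcal/mol. The blind forecast of -35.0 kcal/mol for the reaction energy in electronic energy between the separate, relaxed molecules of the two sides at ωB97M-V/def2-TZVP//B3LYP-D3(BJ)/def2-SVP in the gas phase lies 20.2 kcal/mol over the calculated value.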